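Look at what sits on the reacting atoms of this step: `COC(=O)[c:1]1c(=O)o[cH:3][cH:2][cH:6]1.C[C:5](CO)=[CH2:7]>>COC(=O)[C@:1]12C(=O)O[C@H:3]([CH:2]=[CH:6]1)[CH2:7][C@:5]2(C)CO`. In the ring, C1 carries the ester group and is bonded to the lactone carbonyl carbon. C3 is bonded to the ring oxygen and to C2, and C6 links C2 to C1. In the alcohol, C5 carries a methyl group and a hydroxymethyl group, and C7 is the methylene end of the double bond. Two bonds form, C1-C5 and C3-C7. In the drawn product a double bond joins C2 and C6, the bonds C5-C7, C1-C6 and C2-C3 have become single, and the lactone bridge spans C1 and C3.

The step drawn here, read from left to right, is a Diels-Alder reaction of a 2-pyrone with an alkene.

What would you expect from these structures alone? The forecaster reasoned that the pyrone would be the electron-poor partner and that the alkene would be the electron-rich one. It reasoned that C3 should be the most electrophilic end of the diene and that C7 should be the nucleophilic end of the alkene. The forecaster expected C3-C7 to change before C1-C5, since C1-C5 must join two carbons that both become quaternary. The forecaster pictured C1-C5 closing only once C3-C7 was essentially made, so the path would run in two stages through a single transition state. The forecaster expected that transition state to be late, because C3-C7 would be largely developed there. The forecaster reasoned that the ring would give up its stabilisation on the climb, while the polarised pairing should ease the cost.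

Now to the numbers, and two conventions come with them. Energies are given in electronic energy at B3LYP-D3(BJ)/def2-SVP in the gas phase, unless something else is named, and a barrier is counted from the complex of the two partners. By bond order is meant the Wiberg bond order in the IAO basis, by charge the IAO charge.

Start with the four atoms C1, C5, C3 and C7. At 3% of the stretch of the path in which the bonds change the electronic energy at B3LYP-D3(BJ)/def2-SVP in the gas phase is 11.1 kcal/mol above the complex of the two partners, with C1-C5 at 2.87 Å (bond order 0.04), C3-C7 at 2.53 Å (0.08).

Where does the transition state lie? The transition state lies at 38% of the stretch of the path in which the bonds change. The blind forecast that the transition state would be late does not hold: the two forming bonds have made 38% of their change in bond order at the transition state, on average: by that measure (under 40% early, over 60% late) it is early; where it lies on the way, in per cent of the stretch, is another measure.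

How high is that saddle point? The calculation gives a barrier in electronic energy above the complex of the two partners at ωB97M-V/def2-TZVP//B3LYP-D3(BJ)/def2-SVP in the gas phase that comes to 25.5 kcal/mol. Beside it stands a barrier in electronic energy above the complex of the two partners at B3LYP-D3(BJ)/def2-SVP in the gas phase that comes to 22.2 kcal/mol. The blind forecast of 24.0 kcal/mol for the barrier in electronic energy above the complex of the two partners at B3LYP-D3(BJ)/def2-SVP in the gas phase lies 1.8 kcal/mol over the calculated value and counts as a hit.

Do C3-C7 and C1-C5 change one after the other? The blind forecast that C3-C7 would change before C1-C5 along the path holds: along the path C3-C7 changes before C1-C5. C3-C7 reaches half of its change at 37% of the stretch of the path in which the bonds change. C1-C5 reaches half of its change at 61% of that stretch. At the transition state, C1-C5 is less advanced than C3-C7.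

And the shape of the whole path? The blind forecast that the path would run in two stages does not hold: along the path the bonds change in one stage.

Return now to the pair C1-C5 and C3-C7, where the stretch runs out. At 98% of the stretch of the path in which the bonds change the electronic energy at B3LYP-D3(BJ)/def2-SVP in the gas phase is 5.6 kcal/mol below the complex of the two partners, with C1-C5 at 1.79 Å (bond order 0.80), C3-C7 at 1.55 Å (0.97).

At 98% of that stretch the path is not yet at its end: the energy there lies 6.8 kcal/mol above the minimum at the product end of the path. The path as a whole has a -12.4 kcal/mol reaction energy in electronic energy between the minima at the two ends of the path at B3LYP-D3(BJ)/def2-SVP in the gas phase. This step's reaction energy is better taken from ωB97M-V/def2-TZVP, which on the same geometries gives -20.2 kcal/mol.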